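Student: For this ring-forming step, how high is the barrier, and where on the path does the transition state lie?

Tutor: Start at the reactant end of the path, with both molecules as drawn, and write the whole step down: `CC(=O)[N-:4][N+:9](C)=[CH2:7].c1cc(C[C:8]#[CH:3])co1>>CC(=O)[N:4]1[N:9](C)[CH2:7][C:8](Cc2ccoc2)=[CH:3]1`. The step drawn here, read from left to right, is a 1,3-dipolar cycloaddition of an azomethine imine to an alkyne. One word on terms: by bond order is meant the Wiberg bond order in the IAO basis.

Look at the left side of that equation. In `[CH2:7]=[N+:9](C)[N-:4]C(C)=O` the atom N4 carries the acetyl group and a formal negative charge. Next to it stands N9, with a methyl group, a formal positive charge and a double bond to the methylene carbon C7. The other molecule, `[CH:3]#[C:8]Cc1ccoc1`, has a triple bond between C8 and C3: C3 bears one hydrogen, and C8 is joined through a methylene group to a furan ring.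

Now the right side. Two bonds form, C7-C8 and N4-C3. N9 stays bonded to N4 and to C7, so a ring closes through these atoms. C7-N9 drops to a single bond, and C8-C3, drawn triple on the left, is drawn double on the right. Apart from the furan, the product holds a new five-membered ring, with the acetyl group on one nitrogen and the methyl group on the other.

That leaves your two questions open, and both need energies. On energies, one remark: energies are given in electronic energy at B3LYP-D3(BJ)/def2-SVP in the gas phase and a barrier is counted from the complex of the two partners, unless something else is named.

Take the position along the path. Where does the transition state lie? The transition state comes at 26% of the stretch of the path in which the bonds change. Look at C7-C8 and N4-C3 there: the point at 26% of the stretch of the path in which the bonds change has an electronic energy at B3LYP-D3(BJ)/def2-SVP in the gas phase of 13.5 kcal/mol above the complex of the two partners, with 2.18 Å for C7-C8 (bond order 0.34), 2.36 Å for N4-C3 (0.23).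

And how high is the barrier? The calculation puts it at a barrier of 13.5 kcal/mol above the complex of the two partners, in electronic energy at B3LYP-D3(BJ)/def2-SVP in the gas phase. Beside it stands a barrier of 16.2 kcal/mol above the complex of the two partners, in electronic energy at ωB97M-V/def2-TZVP//B3LYP-D3(BJ)/def2-SVP in the gas phase.

How far have the forming bonds come at the transition state? Early or late is judged here by the bond orders: on average the two forming bonds have come 27% of their way at the transition state (early under 40%, late over 60%), which makes it early; the place on the way, in per cent of the stretch, is a second measure. The path runs in one stage.

Now go on along the path and look once more at C7-C8 and N4-C3: the point at 99% of the stretch of the path in which the bonds change has an electronic energy at B3LYP-D3(BJ)/def2-SVP in the gas phase of 41.7 kcal/mol below the complex of the two partners, with 1.52 Å for C7-C8 (bond order 0.99), 1.46 Å for N4-C3 (0.99). The point at 99% of that stretch is not the path's end: its energy stands 14.0 kcal/mol above the minimum at the product end of the path. The step carries a reaction energy of -55.7 kcal/mol between the minima at the two ends of the path, in electronic energy at B3LYP-D3(BJ)/def2-SVP in the gas phase.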